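The bonds to be made and broken are named by the atom labels of the reaction as drawn: `CC(=O)N[c:3]1nc[cH:9][n:6][n:1]1.COC(=O)OC[C:2]#[CH:5]>>COC(=O)OC[c:2]1[cH:9]cn[c:3](NC(C)=O)[cH:5]1.[N:6]#[N:1]`. As drawn, from left to right, this step is a Diels-Alder reaction of a triazine or pyridazine with an alkyne in which dinitrogen leaves in the same kinetic step. From the saddle point the path followed at this level leads down to the aromatic ring and dinitrogen and passes the bicyclic adduct's geometry without stopping at a minimum. The left-hand reactant is a triazine, a six-membered ring with three nitrogens, and its ring carbon C3 carries an acetamido group through the amide nitrogen. In that ring, C3 is bonded to N1, N1 to N6, and N6 to C9, which carries a hydrogen. The ring's remaining carbon and third nitrogen link C9 back to C3. The right-hand reactant is a terminal alkyne with a triple bond between C2 and C5. C5 carries a hydrogen, and C2 carries a methylene group whose oxygen belongs to a methyl carbonate. On the product side, C3-C5 and C9-C2 are new bonds, and each joins a ring carbon of the triazine to one end of the alkyne. C3-N1 is lost, and N6-C9 is lost as well. N1 and N6 leave the ring as dinitrogen, the smaller product molecule, with a triple bond between them. The other product is a pyridine, a six-membered ring with one nitrogen. In it, C3 stands between the ring nitrogen and C5 and carries the acetamido group. C2 stands between C5 and C9 and carries the methylene group of the carbonate, while C5 and C9 each carry a hydrogen. The link between C5 and C2 is now a ring bond of the pyridine. The comparison is of electronic energies in the gas phase; the geometries come from B3LYP-D3(BJ)/def2-SVP and stay the same at both levels; each reaction energy is taken between the separate, relaxed molecules of the two sides. This step's reaction energy reads -98.8 kcal/mol at B3LYP/def2-SVP and -102.1 kcal/mol at B3LYP-D3(BJ)/def2-SVP, a shift of -3.3 kcal/mol. For this class (296 counted steps), shifts run from -5.8 kcal/mol to -3.1 kcal/mol in eight cases of ten, with a median of -4.1 kcal/mol; this step, one of those counted, lies inside that span. On a further step of the class, the reaction energy at B3LYP-D3(BJ)/def2-SVP is estimated as the one at B3LYP/def2-SVP less 4.1 kcal/mol, with a margin of 1.7 kcal/mol, that span's farthest reach from its median; the margin is on the shift between the two levels alone, not on how accurate either level is. On this step: -98.8 kcal/mol less 4.1 kcal/mol gives -102.9 kcal/mol, where B3LYP-D3(BJ)/def2-SVP gives -102.1 kcal/mol, 0.8 kcal/mol away, inside the margin; if the 4.1 kcal/mol is left out, the gap comes to 3.3 kcal/mol.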